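`C[SiH2:6][CH2:9]/[CH:8]=[CH:1]/c1cccc(F)c1`

Si6 carries a methyl group and two hydrogens, and in the reactant it is bonded to the methylene carbon C9. C9 is joined to C8, and C8 is double-bonded to C1. C1 carries one hydrogen and a phenyl ring with a fluorine meta to the chain. The silicon and the ring thus stand at opposite ends of a three-carbon chain.

The reaction as drawn connects these atoms in a new way: `C[SiH2:6][CH2:9]/[CH:8]=[CH:1]/c1cccc(F)c1>>C[SiH2:6][C@H:1](c1cccc(F)c1)[CH:8]=[CH2:9]`. On the right, Si6 stands on C1, which keeps its ring and its hydrogen, and C9 has become a terminal methylene end. Si6-C1 forms and Si6-C9 breaks. C9-C8 rises to a double bond and C8-C1 drops to a single bond. As drawn, from left to right, this step is a 1,3-silyl shift of an allylsilane.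

How high is the saddle point between these two ends? And what becomes of that figure when the kind of energy, the level or the medium changes? Barriers are counted from the reactant at its lowest located minimum; unless something else is named they are given in electronic energy, in the gas phase, at ωB97M-V/def2-TZVP//B3LYP-D3(BJ)/def2-SVP. For this step the calculation finds a barrier in electronic energy above the reactant at its lowest located minimum at ωB97M-V/def2-TZVP//B3LYP-D3(BJ)/def2-SVP in the gas phase that comes to 46.5 kcal/mol.

Now the kind of energy. Starting from the bare electronic energy, the next term brings a barrier in electronic energy with zero-point energy above the reactant at its lowest located minimum at ωB97M-V/def2-TZVP//B3LYP-D3(BJ)/def2-SVP in the gas phase that comes to 45.4 kcal/mol. Then comes a barrier in enthalpy above the reactant at its lowest located minimum at ωB97M-V/def2-TZVP//B3LYP-D3(BJ)/def2-SVP in the gas phase that comes to 44.9 kcal/mol.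

The free energy of activation is the difference in Gibbs free energy between the saddle point and the reactant, the quantity that enters the rate constant of a step. For this silicon shift, the structures lead to a barrier in free energy (harmonic, 1 atm) above the reactant at its lowest located minimum at ωB97M-V/def2-TZVP//B3LYP-D3(BJ)/def2-SVP in the gas phase that comes to 47.0 kcal/mol. The low modes come next, with a barrier in free energy (low modes after Grimme, 1 atm) above the reactant at its lowest located minimum at ωB97M-V/def2-TZVP//B3LYP-D3(BJ)/def2-SVP in the gas phase that comes to 46.3 kcal/mol. The standard state comes after them, with a barrier in free energy (harmonic, 1 M) above the reactant at its lowest located minimum at ωB97M-V/def2-TZVP//B3LYP-D3(BJ)/def2-SVP in the gas phase that comes to 47.0 kcal/mol and a barrier in free energy (low modes after Grimme, 1 M) above the reactant at its lowest located minimum at ωB97M-V/def2-TZVP//B3LYP-D3(BJ)/def2-SVP in the gas phase that comes to 46.3 kcal/mol.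

What happens when the structures stay and the method of computing their energies is exchanged? Keeping the structures of the saddle point and of the minima on both sides as B3LYP-D3(BJ)/def2-SVP gave them, the barrier in electronic energy above the reactant at its lowest located minimum in the gas phase is 47.3 kcal/mol at B3LYP-D3(BJ)/def2-SVP, 47.5 kcal/mol at B3LYP-D3(BJ)/6-31G(d), 46.7 kcal/mol at M06-2X/6-31G(d), 47.6 kcal/mol at ωB97X-D/def2-TZVP and 46.5 kcal/mol at ωB97M-V/def2-TZVP. Against the geometry's own level, going from B3LYP-D3(BJ)/def2-SVP to B3LYP-D3(BJ)/6-31G(d)//B3LYP-D3(BJ)/def2-SVP, in electronic energy in the gas phase, moves the barrier, counted from the reactant at its lowest located minimum, by 0.2 kcal/mol, which counts as about the same. In the same way, going from B3LYP-D3(BJ)/def2-SVP to M06-2X/6-31G(d)//B3LYP-D3(BJ)/def2-SVP, in electronic energy in the gas phase, moves the barrier, counted from the reactant at its lowest located minimum, by 0.6 kcal/mol, which counts as about the same. The remaining comparison runs alike: going from B3LYP-D3(BJ)/def2-SVP to ωB97X-D/def2-TZVP//B3LYP-D3(BJ)/def2-SVP, in electronic energy in the gas phase, moves the barrier, counted from the reactant at its lowest located minimum, by 0.3 kcal/mol, which counts as about the same.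

What does a continuum around the molecule do to the barrier? Two models of one solvent come first: going from the gas phase to a conductor-like polarizable continuum model of acetonitrile at B3LYP-D3(BJ)/def2-SVP, in electronic energy, lowers the barrier, counted from the reactant at its lowest located minimum, by 1.2 kcal/mol, and going from the gas phase to the SMD (solvation model based on density) continuum model of acetonitrile at B3LYP-D3(BJ)/def2-SVP, in electronic energy, moves the barrier, counted from the reactant at its lowest located minimum, by 0.9 kcal/mol, which counts as about the same. Two models of a second solvent close the comparison: going from the gas phase to a conductor-like polarizable continuum model of toluene at B3LYP-D3(BJ)/def2-SVP, in electronic energy, moves the barrier, counted from the reactant at its lowest located minimum, by 0.6 kcal/mol, which counts as about the same, and going from the gas phase to the SMD (solvation model based on density) continuum model of toluene at B3LYP-D3(BJ)/def2-SVP, in electronic energy, moves the barrier, counted from the reactant at its lowest located minimum, by 0.1 kcal/mol, which counts as about the same.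

Where does the step lead?

The step shows a reaction energy of 5.5 kcal/mol in electronic energy between the minima at the two ends of the path at B3LYP-D3(BJ)/def2-SVP in the gas phase. The same path shows a reaction energy of 4.0 kcal/mol in electronic energy between the minima at the two ends of the path at ωB97M-V/def2-TZVP//B3LYP-D3(BJ)/def2-SVP in the gas phase.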